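`COc1cccc([CH2:8][CH2:6][S@@:4](C)=[O:9])c1`

H8-O9 has to form, while H8-C8 and C6-S4 have to break, in the step `COc1cccc([CH2:8][CH2:6][S@@:4](C)=[O:9])c1>>COc1cccc([CH:8]=[CH2:6])c1.C[S:4][OH:9]`. As drawn, from left to right, this step is a sulfoxide syn elimination. The reactant is a benzene ring with two substituents in a meta relation, a methoxy group and a two-carbon chain. C8 is the chain carbon joined to the ring, and it bears H8. C6 is the second chain carbon, a methylene joined to C8 and to S4. S4 carries a methyl group and O9, and it is the stereocentre of the reactant as drawn. The bonds from H8 to O9 run through C8, C6 and S4, so the new bond H8-O9 joins the two ends of that chain. On the product side the two carbons stay joined: C8-C6 rises to a double bond, and the alkene `[CH2:6]=[CH:8]c1cccc(OC)c1` results. C6-S4 is lost, so S4 leaves with its methyl group and O9, and the former H8 now sits on O9 in `C[S:4][OH:9]`. O9 stays bonded to S4 on both sides of the arrow, but S4-O9 drops from a double to a single bond. No bond of the ring or of the methoxy group changes in the drawing.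

The energy along the way cannot be read off these structures, and the calculation has to supply it. In what follows, by bond order is meant the Wiberg bond order in the IAO basis, by charge the IAO charge. Barriers are counted from the minimum at the reactant end of the path; unless something else is named they are given in electronic energy, in the gas phase, at B3LYP-D3(BJ)/def2-SVP. The path has a single stage. The atoms to look at on the path are H8, O9, C8, C6 and S4. At 1% of the stretch of the path in which the bonds change the electronic energy at B3LYP-D3(BJ)/def2-SVP in the gas phase is 5.7 kcal/mol above the minimum at the reactant end of the path, with H8-O9 at 2.01 Å (bond order 0.05), H8-C8 at 1.11 Å (0.87), C6-S4 at 1.94 Å (0.81).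

Where on the path does the transition state lie? The transition state comes at 44% of the stretch of the path in which the bonds change. How high does that transition state stand? The climb comes out as a barrier of 23.1 kcal/mol in electronic energy above the minimum at the reactant end of the path at B3LYP-D3(BJ)/def2-SVP in the gas phase. Beside it stands a barrier of 34.1 kcal/mol in electronic energy above the minimum at the reactant end of the path at ωB97M-V/def2-TZVP//B3LYP-D3(BJ)/def2-SVP in the gas phase. How far have the bond changes come there? Judged by how far the bond changes have come at the transition state, 49% on average (under 40% early, over 60% late), the transition state is central; the per cent of the stretch says where it lies on the way, which is another measure.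

Where do H8, O9, C8 and S4 stand beyond the transition state? At 74% of the stretch of the path in which the bonds change the electronic energy at B3LYP-D3(BJ)/def2-SVP in the gas phase is 10.4 kcal/mol above the minimum at the reactant end of the path, with H8-O9 at 0.99 Å (bond order 0.77), H8-C8 at 1.85 Å (0.08), C6-S4 at 2.60 Å (0.15). At 74% of that stretch the path is not yet at its end: the energy there lies 9.7 kcal/mol above the minimum at the product end of the path. The calculation gives a reaction energy of 0.7 kcal/mol in electronic energy between the minima at the two ends of the path at B3LYP-D3(BJ)/def2-SVP in the gas phase. A basis as small as def2-SVP describes oxidised sulfur poorly. With the geometries unchanged, a better level, ωB97M-V/def2-TZVP, gives this step a reaction energy of +10.7 kcal/mol.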